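What sits at the reacting atoms of `COC(=O)[C:9](/[CH:5]=[N:1]/CC(C)C)=[N+:7]=[N-:4]>>COC(=O)[c:9]1[cH:5][n:1](CC(C)C)[n:4][n:7]1`? C9 bears the methyl ester group and is bonded to C5, which carries one hydrogen. C9 also heads the diazo unit: it is double-bonded to N7, and N7 is double-bonded to N4. N7 has the formal positive charge and N4 the formal negative one. N1 is double-bonded to C5 and carries the isobutyl group through its methylene carbon.

The step drawn here, read from left to right, is a ring closure of an alpha-diazoimine to a 1,2,3-triazole.

What is each molecule? The reactant is an open chain in which C5-C9 joins the imine unit to the diazo unit. The product is a five-membered ring of two carbons and three nitrogens, and it carries no formal charges.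

Which bonds are new, and which are gone? N1-N4 forms and closes the ring, joining the imine nitrogen to the terminal diazo nitrogen. No link between two atoms is lost in the drawing.

What becomes of the double bonds at C5? Written with alternating bonds, the ring shows N1-C5 as a single bond and C5-C9 as a double bond: N1-C5 drops to a single bond, and C5-C9 rises to a double bond, while the neighbouring C9-N7 drops to a single bond. N1 has three neighbours in the product: C5, N4 and the methylene carbon.

Each reaction energy is taken between the reactant and the product, each at its lowest located minimum; one set of geometries, optimised at B3LYP-D3(BJ)/def2-SVP, serves both levels; the comparison is of electronic energies in the gas phase.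

This step's reaction energy reads -18.3 kcal/mol at B3LYP-D3(BJ)/def2-SVP and -15.8 kcal/mol at B3LYP-D3(BJ)/def2-TZVP: a shift of +2.5 kcal/mol.

Among the 92 steps counted for this class, shifts run from +1.9 kcal/mol to +2.8 kcal/mol in eight cases of ten, with a median of +2.3 kcal/mol; this step is among those counted and lies inside that span.

For a further step of this class, the class's rule gives its reaction energy at B3LYP-D3(BJ)/def2-TZVP as the one at B3LYP-D3(BJ)/def2-SVP plus 2.3 kcal/mol, give or take 0.5 kcal/mol, that span's farthest reach from its median; it is the shift's spread that the margin measures: how near either level comes to the true value is another matter.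

This step by the rule: -18.3 kcal/mol plus 2.3 kcal/mol comes to -16.0 kcal/mol; the value computed at B3LYP-D3(BJ)/def2-TZVP is -15.8 kcal/mol; 0.2 kcal/mol apart, inside the margin.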